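Start with the reaction as drawn: `CC(=O)O[C@@H:2](C)[C:1](=O)[CH:9]=[N+:6]=[N-:8]>>CC(=O)O[C@@H:2](C)[CH:9]=[C:1]=O.[N:6]#[N:8]`. What sits around the reacting atoms on the left? C1 is a ketone carbon, doubly bonded to its oxygen, with C2 and C9 as its two carbon neighbours. C9 carries one hydrogen and the diazo group, whose inner nitrogen N6 is drawn with a formal positive charge and whose outer nitrogen N8 with a formal negative charge. C2 is a stereocentre next to the carbonyl: it bears a hydrogen, a methyl group and the oxygen of an acetate ester. So you are looking at a diazo ketone with an ester oxygen on one side of the carbonyl and the diazo group on the other.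

As drawn, from left to right, this step is a Wolff rearrangement.

Which bonds change? Compare the two sides through the labels, and you find that one bond forms and two break. C9-N6 breaks, and N6 and N8 depart as dinitrogen, the other product: N6-N8, drawn double on the left, is a triple bond on the right. C2-C1 breaks as well, and C2-C9 forms, a new carbon-carbon bond.

What is new in the main product? C1-C9 rises to a double bond. C1 now bears two double bonds, one to its oxygen and one to C9, and nothing else: you have a ketene. C9 holds its hydrogen and now bears C2 in place of nitrogen. And the acetate ester? It stays on C2, along with the methyl group and the hydrogen, and C2 remains a stereocentre.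

Electronic energies in the gas phase, barriers from the reactant at its lowest located minimum; both levels on geometries from B3LYP-D3(BJ)/def2-SVP. This step's barrier is 49.4 kcal/mol at B3LYP-D3(BJ)/def2-SVP and 43.2 kcal/mol at B3LYP-D3(BJ)/def2-TZVP: it moves by -6.2 kcal/mol. Its class, 97 steps computed alike, has a median of -5.7 kcal/mol for that change, with eight of ten from -6.3 kcal/mol to -4.9 kcal/mol: this step lies inside that span. In eight of ten or more of these steps the class's median, added to the barrier at B3LYP-D3(BJ)/def2-SVP, gave the barrier at B3LYP-D3(BJ)/def2-TZVP to within 0.8 kcal/mol: on a next step of the class computed alike allow for that much. For this step too the sum came within the allowance: 43.7 kcal/mol, 0.5 kcal/mol from its barrier at B3LYP-D3(BJ)/def2-TZVP.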